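`COc1ccc([C:6]#[N+:7][CH2-:1])cc1.FC(F)(F)[C:4]#[CH:5]`

The bonds to be made are C6-C4 and C1-C5, and the reaction as drawn holds both: `COc1ccc([C:6]#[N+:7][CH2-:1])cc1.FC(F)(F)[C:4]#[CH:5]>>COc1ccc([C:6]2=[N:7][CH2:1][CH:5]=[C:4]2C(F)(F)F)cc1`. As drawn, from left to right, this step is a 1,3-dipolar cycloaddition of a nitrile ylide to an alkyne. The left side has two molecules. One of them, `[CH2-:1][N+:7]#[C:6]c1ccc(OC)cc1`, is the nitrile ylide, whose reacting ends are C6 and C1, with a positive formal charge on N7 and a negative formal charge on C1. The other, `[CH:5]#[C:4]C(F)(F)F`, is a terminal alkyne, with C4 and C5 joined by a triple bond. The right side has one molecule, `COc1ccc([C:6]2=[N:7][CH2:1][CH:5]=[C:4]2C(F)(F)F)cc1`, a five-membered ring that holds one nitrogen atom. At the ylide, C6 bears a para-methoxyphenyl ring and C1 is a methylene end with two hydrogens. At the alkyne, C4 bears the trifluoromethyl group and C5 a single hydrogen. The new bond C6-C4 joins the aryl-bearing end of the ylide to the carbon with the trifluoromethyl group. The new bond C1-C5 joins the methylene end to the carbon with the hydrogen. No bond is lost outright on the product side. C4-C5, a triple bond on the left, is a double bond on the right. The carbon-nitrogen triple bond at C6 is likewise drawn as a double bond in the product. The formal charges on N7 and C1 are absent from the product as drawn. Both reaction energies are differences between the separate, relaxed molecules of the two sides, product side less reactant side; throughout this class two molecules become one; energies, geometries and harmonic frequencies alike come from B3LYP-D3(BJ)/def2-SVP, gas phase. A correction of +5.5 kcal/mol leads from this step's reaction energy of -98.5 kcal/mol in electronic energy to -93.0 kcal/mol with zero-point energy. The correction is a change in zero-point energy, the energy that every vibration keeps even at absolute zero: where two molecules join, part of their translation and rotation turns into new vibrations, which add to the product side's zero-point energy. Taking every class together, over 22,029 computed steps in which two molecules become one, none larger than 28 non-hydrogen atoms, +4.5 kcal/mol is the median correction, and from +3.4 kcal/mol to +5.6 kcal/mol lie four in five; without a class to go by, the estimate is the electronic reaction energy plus 4.5 kcal/mol, give or take 1.1 kcal/mol. That margin comes from the classes counted, most of them cycloadditions, and holds less often outside them. Narrowed to this class (296 counted steps) the median correction is +5.7 kcal/mol and four in five fall between +5.4 kcal/mol and +6.4 kcal/mol; this step's own correction lies inside that range. With the class known, add 5.7 kcal/mol to a further step's electronic reaction energy to get the one with zero-point energy, with a margin of 0.7 kcal/mol, that range's farthest reach from its median; a margin here is on the correction alone, not on the reaction energy's own accuracy. On this step the coarser rule gives -94.0 kcal/mol against -93.0 kcal/mol computed: 1.0 kcal/mol apart, inside the coarser rule's margin of 1.1 kcal/mol. The class's rule yields -98.5 kcal/mol plus 5.7 kcal/mol, that is -92.8 kcal/mol, and leaves 0.2 kcal/mol to the computed -93.0 kcal/mol: inside the class's margin of 0.7 kcal/mol; here the class's rule comes nearer.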